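`c12cc(ccc1[nH]c(n2)/[C:7]([CH:4]1[CH2:2][CH2:8][N:3]([CH3:1])[CH2:6][CH2:5]1)=N\O)Cl`

Start with what hangs off the ring. On C4 sits C7, an oxime carbon: its double bond goes to a nitrogen carrying a hydroxyl, and its other bond goes to a benzimidazole with a chlorine on the benzene half and a hydrogen on one imidazole nitrogen. On N3 sits C1, a plain methyl, and that makes N3 a tertiary amine with bonds to C1, C6 and C8. Here is the whole molecule: `c12cc(ccc1[nH]c(n2)/[C:7]([CH:4]1[CH2:2][CH2:8][N:3]([CH3:1])[CH2:6][CH2:5]1)=N\O)Cl`

No bond forms or breaks: this is a piperidine ring moving out of its chair. Follow the ring around: C4-C2, C2-C8, C8-N3, N3-C6, C6-C5, C5-C4. All of those atoms take part in the fold, with C4 and N3 facing each other across the ring, each carrying its own substituent. Energies and geometries were produced by OrbMol v2 (a neural network potential).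

The drawing leaves a lot open, so here are my questions. Which way do C7 and C1 point at the start? Is this starting chair the lower of the two? What ring shape does the step reach? How puckered is the ring at the top of the path, and what happens to the geometry at N3 there? What is the barrier, where does the step end, and how hard is the return trip?

C7 on C4 is axial and C1 on N3 is equatorial in the starting chair. Whether this chair is the lower of the two was not computed. The two minima are a chair and a twist-boat. Now the numbers for the shape, taking the ring first and then the nitrogen. At the saddle point the ring's puckering amplitude comes to 0.60 Å; it is 0.56 Å in the chair and 0.78 Å in the twist-boat. At the transition state the angle sum at N3 comes to 351°; it is about 330° in the chair and about 335° in the twist-boat.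

The potential stands in for ωB97M-V/def2-TZVPD. Energies next, all on one scale.

Energies are gas-phase electronic energy, counted from the starting form. Getting over the top takes an 11.4 kcal/mol barrier.

The path was followed from one starting conformer. The step ends 6.5 kcal/mol above its start. The twist-boat then sits behind a barrier of 4.9 kcal/mol for the way back.

The inverted chair lies beyond this step and was left out.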